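`CCC(=O)[C@H:2]1[CH2:1][C:4](=O)[O:6]1>>CCC(=O)[CH:2]=[O:6].O=[C:4]=[CH2:1]`

`CCC[C@H:2]1[CH2:1][C:4](=O)[O:6]1>>CCC[CH:2]=[O:6].O=[C:4]=[CH2:1]`

The pair shown is made of two reactions of a single class: each time, from left to right as drawn, a [2+2] cycloreversion of a beta-lactone to a ketene and a carbonyl compound.

The single change between the two structures is the group on C2: the propanoyl member carries a propanoyl group there, the propyl member a propyl group. On the left-hand side of each reaction stands one molecule, a beta-lactone whose four-membered ring runs through C1, C2, O6 and C4. On the right-hand side stand two molecules and no such ring: the ketene, which holds C1 and C4, and the carbonyl compound, which holds C2 and O6. In both members C1-C2 and O6-C4 break. C1-C4 rises to a double bond, and C2-O6 rises to a double bond. The changed group sits directly on C2, one of the atoms whose bonds change, on both sides of each reaction. On the right-hand side, C2 is the carbonyl carbon of the carbonyl compound.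

One definition serves both members: right-hand side less left-hand side, taken between the separate, relaxed molecules of the two sides; the structures of reactants and products were optimised once, at B3LYP-D3(BJ)/def2-SVP, and their harmonic frequencies come from that level too; the reaction energies compared come from the single level B3LYP-D3(BJ)/def2-SVP, for the gas phase; reaction energies are ranked with their signs, the more negative being the lower, and not ranked at 1.0 kcal/mol or less apart; the conditions behind a free energy are an ideal gas at 1 atm for each molecule, and 298.15 K; where one molecule becomes two, vibration is traded for the free motion of a further molecule, and the entropy so gained puts the reaction energy in free energy below the electronic one.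

The propanoyl member has a reaction energy of 32.7 kcal/mol in electronic energy, the propyl member one of 30.9 kcal/mol; the propyl member's reaction energy is the lower of the two, by 1.8 kcal/mol.

In free energy, 15.3 kcal/mol is computed as the reaction energy of the propanoyl member, 13.0 kcal/mol as that of the propyl member, so that the propyl member lies 2.3 kcal/mol lower.

On paper, the propyl member's reaction forwards and the propanoyl member's backwards add up to an exchange, whose energy is the propyl member's reaction energy less the propanoyl member's.

As the kind of energy changes, the propanoyl member's reaction energy shifts by -17.4 kcal/mol, the propyl member's by -17.9 kcal/mol; the difference reads -1.8 kcal/mol in electronic energy and -2.3 kcal/mol in free energy and so changes by 0.5 kcal/mol.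

In this class, where 170 pairs of 138 reactions are counted, 0.6 kcal/mol is the median size of a difference's change, 17.6 kcal/mol that of a reaction energy's shift; in eight pairs out of ten the change is 1.1 kcal/mol or less; a lower member can be named in electronic energy in 136 pairs: in free energy the same member is lower in 124, the other in none, and the call is too close in 12; this pair is one of the pairs counted for the class.

On a further pair from this class, the difference in electronic energy serves as the estimate in free energy, to within 1.1 kcal/mol eight times out of ten; the lower member stays the lower in 124 of 136 pairs that can be ranked; for a single reaction energy the median shift is 17.6 kcal/mol: at least twice a difference's 0.6 kcal/mol; the 1.1 kcal/mol reflects how the differences scatter, not how accurate the harmonic treatment is.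

For this pair the rule is off by 0.5 kcal/mol, a miss within the 1.1 kcal/mol that covers eight pairs in ten; in electronic energy as in free energy, the lower reaction energy belongs to the propyl member.

How often such an estimate holds was counted on some computed cases of the class; for further cases it may hold less often.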